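`COC[N:9]=[C:1]=[N:6]C.C[C:10](=[O:3])[OH:5]`

Bonds to make: N6-H5 and C1-O3. Bond to break: O5-H5. The step as drawn, labels on the reacting atoms: `COC[N:9]=[C:1]=[N:6]C.C[C:10](=[O:3])[OH:5]>>COC/[N:9]=[C:1](/[NH:6]C)[O:3][C:10](C)=[O:5]`. The step drawn here, read from left to right, is an addition of a carboxylic acid to a carbodiimide over a ring of six, giving the O-acylisourea.

Reading the structures, for my own later use. C1 is the carbon between the two nitrogens, N6 carries the methyl group, and N9 carries the methoxymethyl group. In the acid, C10 has the carbonyl oxygen O3 and the hydroxyl oxygen O5, and H5 sits on O5. H5 moves from O5 to N6, and O3 closes onto C1. The drawing then has three more changes to keep in view. C1-N6 drops to a single bond. O3-C10 drops to a single bond as well. C10-O5 rises to a double bond. In the product, C1 carries N6, N9 and O3, and the old hydroxyl oxygen is now the carbonyl oxygen of the acyl group.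

Where the geometries come from: the saddle point and the minima on both sides were optimised at B3LYP-D3(BJ)/def2-SVP, and each other level below is a single point on those geometries.

Open questions. How high is the saddle point over the separated molecules? What happens to that number when the count starts from the complex of the partners? And what do the other levels give for the barrier and the reaction energy?

For these notes, what follows is electronic energy at B3LYP-D3(BJ)/def2-SVP in the gas phase wherever nothing else is named, with each barrier counted from the separated molecules. The step has a 1.6 kcal/mol barrier in electronic energy above the separated molecules at B3LYP-D3(BJ)/def2-SVP in the gas phase. And the two ends of the step? They are separated by a reaction energy of -22.6 kcal/mol in electronic energy between the separate, relaxed molecules of the two sides at B3LYP-D3(BJ)/def2-SVP in the gas phase.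

Now the second starting point. The same saddle point carries a 15.6 kcal/mol barrier in electronic energy above the complex of the two partners at B3LYP-D3(BJ)/def2-SVP in the gas phase. Counted from the complex of the two partners the barrier in electronic energy at B3LYP-D3(BJ)/def2-SVP in the gas phase is 14.0 kcal/mol higher than counted from the separated molecules. Keep basis-set superposition in mind: with a double-zeta basis, partners that sit close use each other's basis functions, so the complex and the saddle point both come out a few kcal/mol too low relative to the separated molecules.

On to the other levels, one change at a time. The first keeps the basis set and swaps the density functional. The single point there comes to a 4.4 kcal/mol barrier in electronic energy above the separated molecules at ωB97X-D/def2-SVP//B3LYP-D3(BJ)/def2-SVP in the gas phase. Going from B3LYP-D3(BJ)/def2-SVP to ωB97X-D/def2-SVP//B3LYP-D3(BJ)/def2-SVP, in electronic energy in the gas phase, raises the barrier, counted from the separated molecules, by 2.8 kcal/mol. The ends of the step are separated by a reaction energy of -24.6 kcal/mol in electronic energy between the separate, relaxed molecules of the two sides at ωB97X-D/def2-SVP//B3LYP-D3(BJ)/def2-SVP in the gas phase.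

The second keeps that density functional and swaps the basis set. This single point comes to a 9.2 kcal/mol barrier in electronic energy above the separated molecules at ωB97X-D/def2-TZVP//B3LYP-D3(BJ)/def2-SVP in the gas phase. Going from B3LYP-D3(BJ)/def2-SVP to ωB97X-D/def2-TZVP//B3LYP-D3(BJ)/def2-SVP, in electronic energy in the gas phase, raises the barrier, counted from the separated molecules, by 7.6 kcal/mol. The ends of the step are separated by a reaction energy of -18.0 kcal/mol in electronic energy between the separate, relaxed molecules of the two sides at ωB97X-D/def2-TZVP//B3LYP-D3(BJ)/def2-SVP in the gas phase.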